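Which number is the barrier of this step, when I see several quoted for one saddle point?

Let us begin with the drawing: `Br[C:4]([CH:2]=[CH2:1])=[CH2:3].CC1(C)CC(C)(C)[C:5]1=[S:6]>>CC1(C)CC(C)(C)[C:5]12[CH2:1][CH:2]=[C:4](Br)[CH2:3][S:6]2`. One molecule is a chain of four carbons with two double bonds. Its ends are the methylene carbons C1 and C3. The bromine stands on C4, the carbon bonded to C3, and C2, the neighbour of C1, carries one hydrogen. The other molecule is a four-membered ring of carbons with a sulfur doubly bonded to one ring member. Both ring carbons beside C5 carry two methyl groups each, and S6 is bound to C5 alone.

Two bonds form, C1-C5 and C3-S6. The product holds a new six-membered ring that shares one carbon with the four-membered ring. C2-C4 rises to a double bond. C1-C2, C4-C3 and C5-S6 each drop to a single bond. The step drawn here, read from left to right, is a hetero-Diels-Alder reaction of a diene with a thiocarbonyl compound.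

Three things are open, then. How high does the saddle point stand? Does that height change with the kind of energy we count? And where does the step end?

We need a reference before any height. Energies are given in electronic energy at ωB97M-V/def2-TZVP//B3LYP-D3(BJ)/def2-SVP in the gas phase and a barrier is counted from the separated molecules, unless something else is named. On that footing the saddle point carries a barrier of 19.7 kcal/mol in electronic energy above the separated molecules at ωB97M-V/def2-TZVP//B3LYP-D3(BJ)/def2-SVP in the gas phase.

Now bring in the vibrations, one term at a time. With zero-point energy included, the calculation has a barrier of 21.3 kcal/mol in electronic energy with zero-point energy above the separated molecules at ωB97M-V/def2-TZVP//B3LYP-D3(BJ)/def2-SVP in the gas phase. Thermal terms come next, and for enthalpy the step shows a barrier of 20.6 kcal/mol in enthalpy above the separated molecules at ωB97M-V/def2-TZVP//B3LYP-D3(BJ)/def2-SVP in the gas phase. Free energy is the next kind, and with every vibration kept harmonic the saddle point has a barrier of 35.0 kcal/mol in free energy (harmonic, 1 atm) above the separated molecules at ωB97M-V/def2-TZVP//B3LYP-D3(BJ)/def2-SVP in the gas phase.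

Soft vibrations can be handled separately. The treatment of low modes after Grimme gives each vibration an entropy between that of a harmonic oscillator and that of a free rotor, closer to the rotor the softer the vibration, while zero-point energy and enthalpy stay harmonic. With that treatment the free energy gives a barrier of 35.7 kcal/mol in free energy (low modes after Grimme, 1 atm) above the separated molecules at ωB97M-V/def2-TZVP//B3LYP-D3(BJ)/def2-SVP in the gas phase.

One choice remains, the standard state. Each free energy can refer to a concentration in place of a pressure. The harmonic route then gives a barrier of 33.1 kcal/mol in free energy (harmonic, 1 M) above the separated molecules at ωB97M-V/def2-TZVP//B3LYP-D3(BJ)/def2-SVP in the gas phase. The route with low modes after Grimme then gives a barrier of 33.9 kcal/mol in free energy (low modes after Grimme, 1 M) above the separated molecules at ωB97M-V/def2-TZVP//B3LYP-D3(BJ)/def2-SVP in the gas phase.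

All of these numbers describe the one saddle point, each under its own kind of energy and standard state. Last comes the place where the step leads. The step shows a reaction energy of -33.6 kcal/mol in electronic energy between the minima at the two ends of the path at ωB97M-V/def2-TZVP//B3LYP-D3(BJ)/def2-SVP in the gas phase. The path also has a reaction energy of -30.2 kcal/mol in electronic energy between the minima at the two ends of the path at B3LYP-D3(BJ)/def2-SVP in the gas phase.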